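`C1C[N+:3]([O-:9])=[CH:2]C1.CO/[CH:7]=[CH:4]/C>>CO[C@H:7]1[O:9][N:3]2CCC[C@@H:2]2[C@@H:4]1C`

`C1C[N+:3]([O-:9])=[CH:2]C1.C/[CH:4]=[CH:7]/C>>C[C@@H:4]1[C@@H:2]2CCC[N:3]2[O:9][C@H:7]1C`

The two reactions drawn here belong to one class: read from left to right, each is a 1,3-dipolar cycloaddition of a nitrone to an alkene.

One swap separates the two drawings: the group on C7 is methoxy in the methoxy member and methyl in the methyl member. Everything else is shared. The nitrone is the same molecule in both, a five-membered ring of N3, C2 and three methylene carbons, with O9 on N3, a double bond between C2 and N3, a positive formal charge on N3 and a negative one on O9. The alkene has the C4-C7 double bond, a methyl group on C4, and the varied group on C7, drawn trans to that methyl. Two bonds form in each reaction: C2-C4 joins the nitrone carbon to one alkene carbon, and O9-C7 joins the nitrone oxygen to the other. C2-N3 drops to a single bond, C4-C7 drops to a single bond, and no bond is drawn as breaking. The varied group sits directly on C7, an atom that gains a bond. Each product is a neutral bicycle: a new five-membered ring of O9, N3, C2, C4 and C7, sharing C2 and N3 with the nitrone's ring. C4 keeps its methyl group, and C7 keeps the varied group.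

The zero of both barriers is the separated molecules; at 1.0 kcal/mol or less a gap counts as too close to call; the level B3LYP-D3(BJ)/def2-SVP and the gas phase apply to every barrier here; each structure is optimised at B3LYP-D3(BJ)/def2-SVP, and the harmonic frequencies are computed on it at the same level; a free energy here means 298.15 K and an ideal gas at 1 atm for every molecule; the free energy, unlike the electronic energy, counts that two separate molecules give up free motion to reach one saddle point.

In electronic energy the calculation gives 7.8 kcal/mol for the methoxy member and 9.4 kcal/mol for the methyl member, a gap of 1.6 kcal/mol with the methoxy member as the lower.

In free energy, the methoxy member has a barrier of 21.8 kcal/mol and the methyl member one of 23.4 kcal/mol; the gap is 1.6 kcal/mol, and the lower barrier is the methoxy member's.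

The barriers move by +14.0 kcal/mol for the methoxy member and by +14.0 kcal/mol for the methyl member between electronic energy and free energy: taken as the methyl member's barrier less the methoxy member's, the gap is +1.6 kcal/mol before the change and after, the same to the tenth.

Across 211 counted pairs of 286 reactions in this class, a gap moves by 0.5 kcal/mol in the median where a barrier moves by 14.6 kcal/mol (sizes alone), and by 0.8 kcal/mol or less in eight pairs of ten; where the gap is called in electronic energy, in 136 pairs, the order holds in free energy in 116, turns in none and is too close to call in 20; this pair is one of those counted.

If a further pair of this class is in question, what the gap is in electronic energy serves as the estimate in free energy, and eight of ten stay within 0.8 kcal/mol of that; the barriers themselves move at least twice as far: 14.6 kcal/mol in the median against 0.5 kcal/mol; none of these numbers says how accurate the harmonic treatment is.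

This pair's own move of the gap, 0.0 kcal/mol, lies within the 0.8 kcal/mol that covers eight cases of ten; the order of the two holds, with the methoxy member the lower in electronic energy as in free energy.

How often such an estimate holds was counted on some computed cases of the class; for further cases it may hold less often.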